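`FC(F)(F)/[CH:7]=[CH:4]/[CH:6]=[CH2:1].O=C1C=C(Cl)C(=O)[CH:8]=[CH:5]1`

I start with what the drawing shows. The quinone `O=C1[CH:5]=[CH:8]C(=O)C(Cl)=C1` is the same in both reactions. Its chlorine sits on the ring double bond that stays untouched, while the double bond between C5 and C8 has a hydrogen on each carbon and a carbonyl next door on each side. The diene has a bare methylene end at C1, and at its other end, C7, it carries the group we change: trifluoromethyl in `[CH2:1]=[CH:6]/[CH:4]=[CH:7]/C(F)(F)F`, methyl in `[CH2:1]=[CH:6]/[CH:4]=[CH:7]/C`. Two bonds form, C1-C5 and C7-C8. The changed group therefore sits directly on an atom that gains a bond, with nothing between it and the reacting centre.

The forecaster reasoned that the two carbonyls and the chlorine made the quinone a strong electron-accepting partner. It reasoned that the barrier would depend mainly on how electron-rich the diene was. A methyl group on C7 should push electron density into the diene and tighten its orbital match with the quinone. The trifluoromethyl group should do the opposite and leave a much poorer partner for the quinone. The forecaster concluded that the methyl member would have the lower barrier and put a figure on the gap.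

What follows is electronic energy at ωB97M-V/def2-TZVP on geometries from B3LYP-D3(BJ)/def2-SVP in the gas phase wherever nothing else is named, with each barrier counted from the separated molecules. The members are compared by their exo transition states, and the endo ones are left out. The blind forecast that the methyl member would have the lower barrier holds: the barrier in electronic energy above the separated molecules at ωB97M-V/def2-TZVP//B3LYP-D3(BJ)/def2-SVP in the gas phase for the trifluoromethyl member, 19.6 kcal/mol, is higher than that for the methyl member, 13.9 kcal/mol. On the size of the gap, the blind forecast of 5.0 kcal/mol for the gap by which the methyl member would lie below the other, both barriers taken in electronic energy above the separated molecules at ωB97M-V/def2-TZVP//B3LYP-D3(BJ)/def2-SVP in the gas phase, came out 0.7 kcal/mol too small, which counts as a hit. With the group on C7 swapped, the barrier in electronic energy above the separated molecules at ωB97M-V/def2-TZVP//B3LYP-D3(BJ)/def2-SVP in the gas phase of the trifluoromethyl member lies 5.7 kcal/mol above that of the methyl member.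

Now to the two transition states, one forming bond at a time. Start with the bond that touches the changed group. That bond is C7-C8. In the optimised structures, C7-C8 at the transition state of the methyl member, 2.43 Å, is longer than that bond at the transition state of the trifluoromethyl member, 2.35 Å. At the other end of the diene, C1-C5 at the transition state of the methyl member, 2.09 Å, is shorter than that bond at the transition state of the trifluoromethyl member, 2.18 Å. The two distances can also be set against each other inside each member. Within the methyl member, C7-C8 at the transition state of the methyl member, 2.43 Å, is longer than C1-C5, 2.09 Å. Within the trifluoromethyl member, C7-C8 at the transition state of the trifluoromethyl member, 2.35 Å, is longer than C1-C5, 2.18 Å.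

Distances are one measure, and bond orders are another. Turning to those, the bond orders are of Wiberg's kind, in the IAO basis, at B3LYP-D3(BJ)/def2-SVP. The mean share of their change in bond order that the two forming bonds have made at the transition state of the methyl member, 37%, and that at the transition state of the trifluoromethyl member, 35%, are about the same. The transition state is early in both members. On how evenly the two bonds form, the synchronicity at the transition state of the methyl member, 0.79, is smaller than that at the transition state of the trifluoromethyl member, 0.92. At the product end of the step, the reaction energy in electronic energy between the separate, relaxed molecules of the two sides at ωB97M-V/def2-TZVP//B3LYP-D3(BJ)/def2-SVP in the gas phase for the methyl member, -44.0 kcal/mol, is higher than that for the trifluoromethyl member, -45.9 kcal/mol.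

How does the C7-C8 distance at the transition state go with the barrier in this pair?

In this pair the lower barrier in electronic energy above the separated molecules at ωB97M-V/def2-TZVP//B3LYP-D3(BJ)/def2-SVP in the gas phase goes with the longer C7-C8 distance at the transition state.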